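`C[C-:4](N)/[NH+:8]=[CH:1]/N.[CH4:5]`

Start with the ring in which the bonds change: at the saddle point C4, C5, H5, C1 and N8 make a ring of five atoms, in the reaction `C[C-:4](N)/[NH+:8]=[CH:1]/N.[CH4:5]>>C[C:4](N)([NH:8][CH2:1]N)[CH3:5]`. In this step a carbon-carbon bond forms, a carbon-hydrogen bond forms, a carbon-hydrogen bond breaks and a carbon-nitrogen double bond becomes a single bond; the steps of its class, steps that start from two molecules, taken from a public data set and computed anew, all share this pattern of bonds between the same elements. The sorting looks at the changing bonds and at which of them share an atom, at nothing beyond in the molecules; the members hold up to 10 non-hydrogen atoms. Take the molecule on the left. C4 carries a formal negative charge, a methyl group and an amino group, and a single bond joins it to N8. N8 has one hydrogen and a formal positive charge, and the two opposite charges on these neighbouring atoms make the molecule neutral overall. A double bond joins N8 to C1, which carries one hydrogen and a second amino group. The molecule on the right is methane, with C5 as its carbon and H5 as one of its four hydrogens. C5-H5 breaks. C5 keeps its three remaining hydrogens and becomes a methyl group on C4, where C4-C5 forms. H5 ends up on C1, where C1-H5 forms, and C1-N8 drops to a single bond. The product carries no formal charges: C4 bears two methyl groups, an amino group and N8, and C1 is a methylene carbon between N8 and its amino group. One level throughout, B3LYP-D3(BJ)/def2-SVP, gas phase, geometries and harmonic frequencies included; in this class two molecules meet at the saddle point; each barrier is taken from the separated molecules. Zero-point energy is what a molecule's vibrations keep at absolute zero; a barrier takes in its change from starting point to saddle point. With zero-point energy the barrier of this step reads 27.8 kcal/mol, in electronic energy 29.0 kcal/mol: they differ by the correction, -1.2 kcal/mol. 64 steps of the class are counted: their median correction is -0.9 kcal/mol, and four of five run from -1.6 kcal/mol to -0.2 kcal/mol; this step's correction lies inside that range. To estimate a further step of this class, take 0.9 kcal/mol off its electronic barrier and expect to be within 0.7 kcal/mol, as for at least four in five counted steps. Checked on this step itself: 28.1 kcal/mol from the rule, 27.8 kcal/mol from the calculation, a distance of 0.3 kcal/mol, inside the margin.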